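Reading `[H]/N=[C:4](\C)[C:8](C)(C)[CH2:1][OH:7]>>C[C:8](C)=[CH2:1].[H]/N=[C:4](\C)[OH:7]` from the left: C4 is an imine carbon, with a methyl group and a doubly bonded nitrogen that bears one hydrogen; its neighbour C8 is a quaternary carbon with two methyl groups; C8 also bears C1, a methylene carrying the hydroxyl oxygen O7. The class of this step gathers steps that start from one molecule, drawn from two public data sets and recomputed alike, in each of which, as here, a carbon-oxygen bond forms, a carbon-carbon bond breaks, a carbon-oxygen bond breaks and a carbon-carbon single bond becomes a double bond. Membership goes by the changing bonds and by which of them share an atom, not by what else the molecule bears; the largest member has 10 non-hydrogen atoms. Note for later, the step here is one neutral molecule giving two, with no formal charge anywhere in the drawing. The carbon-oxygen bond that forms is C4-O7, which puts the hydroxyl oxygen on the imine carbon. The carbon-carbon bond that breaks is C8-C4, the link between the imine carbon and the quaternary carbon. The carbon-oxygen bond that breaks is C1-O7, the one between the methylene and its oxygen. C8-C1 rises to a double bond. Each of C1, O7, C4 and C8 takes part in two of these four changes, and at the saddle point these reacting atoms form a ring of four atoms. New in `[CH2:1]=[C:8](C)C` is the double bond, with C1 as a methylene end and C8 bearing its two methyl groups; new in `[H]/N=[C:4](\C)[OH:7]` is the hydroxyl group O7 on C4, beside its methyl group and nitrogen. The geometries come from B3LYP-D3(BJ)/def2-SVP; the barriers, electronic energies in the gas phase, count from the minimum at the reactant end of the path. From M06-2X/def2-TZVP to ωB97M-V/def2-TZVP this step's barrier goes from 80.0 kcal/mol to 78.1 kcal/mol: by -1.9 kcal/mol. Eight of ten of the 343 steps of its class computed alike show a move between -3.1 kcal/mol and -0.5 kcal/mol, with a median of -2.2 kcal/mol: this step lies inside that span. For a next step computed alike expect the barrier at ωB97M-V/def2-TZVP within 1.7 kcal/mol of its barrier at M06-2X/def2-TZVP plus the class's median: it held in eight of ten or more of these steps. 1.9 kcal/mol is this step's miss with nothing added, 0.3 kcal/mol its miss with the median added (80.0 kcal/mol gives 77.8 kcal/mol, against 78.1 kcal/mol at ωB97M-V/def2-TZVP); the second is within the allowance. This step is one of the 343 steps counted.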